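`C/[C:4](=[C:9](\N)[CH3:5])[NH2:6]`

How does this molecule shed a hydrogen molecule, and what does that cost?

Let us start with what the drawing tells us. Two carbons, C4 and C9, share a double bond. C4 carries a methyl group and the amino nitrogen N6, which holds H6. C9 carries a second amino group and the methyl carbon C5, which holds H5.

Here is the reaction: `C/[C:4](=[C:9](\N)[CH3:5])[NH2:6]>>[H]/[N:6]=[C:4](/C)[C:9](N)=[CH2:5].[H][H]`.

Read across the arrow, H6-H5 forms as a new bond, C5-H5 and N6-H6 break, C4-C9 drops to a single bond, and C5-C9 and C4-N6 each rise to a double bond. At the transition state the reacting atoms form a ring of six atoms: N6, C4, C9, C5, H5 and H6.

The forecaster reasoned that joining a nitrogen-bound and a carbon-bound hydrogen into a hydrogen molecule would be uphill, so the transition state should be late. The forecaster argued, mistakenly, that the closed-shell route should suffer an orbital mismatch as the two hydrogens join, and that the barrier would pay for it; in fact this cyclic elimination is thermally allowed by orbital symmetry. The forecaster thought H6 would be protic and H5 would be hydridic through the amino group on C9, though it probably credited the wrong nitrogen: the one placed to donate through the double bond into C5-H5 is N6. It expected N6-H6 to change before H6-H5. It also expected one stage, with a single transition state and no intermediate.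

Now to the calculation and its ground rules. The level is B3LYP-D3(BJ)/def2-SVP in the gas phase and the energies are given in electronic energy, unless something else is named; a barrier is counted from the minimum at the reactant end of the path. In what comes, charges are IAO charges and bond orders are Wiberg bond orders in the IAO basis.

Watch H6-H5, C5-H5 and N6-H6 on the way to the top. 25% into the stretch of the path in which the bonds change, the electronic energy at B3LYP-D3(BJ)/def2-SVP in the gas phase stands at 55.3 kcal/mol above the minimum at the reactant end of the path; H6-H5 is 1.18 Å long (bond order 0.23), C5-H5 is 1.40 Å long (0.67), N6-H6 is 1.34 Å long (0.64).

Where does the transition state lie? The transition state comes at 43% of the stretch of the path in which the bonds change. The blind forecast that the transition state would be late does not hold: judged by how far the bond changes have come, the transition state is central.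

In the calculation, the climb to that saddle point comes out as a barrier in electronic energy above the minimum at the reactant end of the path at B3LYP-D3(BJ)/def2-SVP in the gas phase that comes to 63.2 kcal/mol. Beside it stands a barrier in electronic energy above the minimum at the reactant end of the path at ωB97M-V/def2-TZVP//B3LYP-D3(BJ)/def2-SVP in the gas phase that comes to 70.2 kcal/mol. The blind forecast of 58.0 kcal/mol for the barrier in electronic energy above the minimum at the reactant end of the path at B3LYP-D3(BJ)/def2-SVP in the gas phase lies 5.2 kcal/mol under the calculated value.

Do the bonds change together, or one after the other? The blind forecast that N6-H6 would change before H6-H5 along the path has the bond orders leaning for it: they put N6-H6 ahead, though not by enough on every measure for a firm call. At the saddle point, N6-H6 and C5-H5 are about equally far along at the transition state. Then the shape of the path: the blind forecast that the path would run in one stage holds: the path has a single stage.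

Now look at H6-H5, C5-H5 and N6-H6 once more. 47% into the stretch of the path in which the bonds change, the electronic energy at B3LYP-D3(BJ)/def2-SVP in the gas phase stands at 63.1 kcal/mol above the minimum at the reactant end of the path; H6-H5 is 0.93 Å long (bond order 0.57), C5-H5 is 1.60 Å long (0.34), N6-H6 is 1.56 Å long (0.31).

At 47% of that stretch the path is not yet at its end: the energy there lies 35.9 kcal/mol above the minimum at the product end of the path. The calculation gives a reaction energy of 27.2 kcal/mol in electronic energy between the minima at the two ends of the path at B3LYP-D3(BJ)/def2-SVP in the gas phase.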